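Read as drawn, `CC(C)/[CH:6]=[S+:7]/[O-:4].COC(=O)OC[C:2]#[CH:3]>>COC(=O)OC[C:2]1=[CH:3][O:4][S:7][C@H:6]1C(C)C` places an isopropyl group and one hydrogen on C6 of the sulfine, and a methylene bearing a methyl carbonate on C2 of the alkyne, whose other end, C3, carries one hydrogen.

The step drawn here, read from left to right, is a 1,3-dipolar cycloaddition of a sulfine (a thiocarbonyl oxide) to an alkyne.

This sulfine has two forms, and this step starts from the one with the larger group on carbon across from the oxygen; its barrier and reaction energy count from that form alone.

The sulfine `CC(C)/[CH:6]=[S+:7]/[O-:4]` is a three-atom chain: C6 is double-bonded to S7, which bears a formal positive charge, and S7 is joined to O4, which bears a formal negative charge. The alkyne `[CH:3]#[C:2]COC(=O)OC` offers the triple bond C2-C3. Two bonds form: C6-C2 closes between the sulfine carbon and the alkyne carbon that bears the methylene, and O4-C3 closes between the sulfine oxygen and the alkyne carbon that bears hydrogen. C6-S7 drops to a single bond. C2-C3 stands as a double bond in the product `COC(=O)OC[C:2]1=[CH:3][O:4][S:7][C@H:6]1C(C)C`, and the formal charges on S7 and O4 are gone. The product is a five-membered ring of C2, C3, O4, S7 and C6, with C6 drawn as a stereocentre.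

A solvent model enters by single points alone, on the geometries optimised in the gas phase; the zero of every barrier is the separated molecules; every barrier here is an electronic energy at B3LYP-D3(BJ)/def2-SVP.

From the gas phase to a conductor-like polarizable continuum model of acetonitrile this step's barrier goes from 9.7 kcal/mol to 12.9 kcal/mol, a shift of +3.2 kcal/mol with the change of medium.

Across the 695 steps counted in this class, the barrier shifts by a median of +3.1 kcal/mol, in eight of ten steps by +1.5 kcal/mol to +4.2 kcal/mol; this step, itself counted, lies within that span.

Where a further step of this class comes in, the barrier in the gas phase plus 3.1 kcal/mol serves as the estimate of the one in the conductor-like model of acetonitrile, in most cases within 1.6 kcal/mol, the farthest that the span runs from its median; the margin is as wide as the shift scatters in the class and says nothing of a model's accuracy; with 1.6 kcal/mol of margin on 3.1 kcal/mol, eight cases of ten share the sign of the shift, while its size runs from +1.5 kcal/mol to +4.2 kcal/mol.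

For the step at hand, 9.7 kcal/mol plus 3.1 kcal/mol gives 12.8 kcal/mol; the barrier computed in the conductor-like model of acetonitrile is 12.9 kcal/mol, and that leaves 0.1 kcal/mol, inside the margin; had nothing been added, 3.2 kcal/mol would lie between the two.

How often such an estimate holds was counted on some computed cases of the class; for further cases it may hold less often.

Oxidised sulfur needs a larger basis than def2-SVP. B3LYP-D3(BJ)/def2-SVP puts this step's gas-phase barrier too low: on the same geometries ωB97M-V/def2-TZVP gives 21.1 kcal/mol.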